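`F[C:1]([CH:2]=[CH2:6])=[CH2:4].c1coc(C[CH:3]=[O:8])c1`

Fluorine sits on C1. C1 is bonded to C2 and has a double bond to the methylene end C4. C2 has a double bond to the methylene end C6. In the second molecule, C3 is an aldehyde carbon, double-bonded to O8, and a methylene group links it to a furan ring. I write the step out: `F[C:1]([CH:2]=[CH2:6])=[CH2:4].c1coc(C[CH:3]=[O:8])c1>>F[C:1]1=[CH:2][CH2:6][C@H:3](Cc2ccco2)[O:8][CH2:4]1`.

The step drawn here, read from left to right, is a hetero-Diels-Alder reaction of a diene with a heterodienophile.

Now I go through the bonds. C6-C3 forms. C4-O8 forms. C3-O8 drops to a single bond. C1-C4 drops to a single bond, C6-C2 drops to a single bond, and C2-C1 rises to a double bond. The product has a ring of six atoms, with fluorine on C1 and the furan-bearing methylene group on C3.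

Next I fix the geometry. The saddle point and the minima on both sides were optimised at B3LYP-D3(BJ)/def2-SVP in the gas phase, and every other level is a single point on those geometries. How high is the barrier at each level? What reaction energy does each level give? How far does each barrier stand from the value at the geometry's own level?

Unless something else is named, an energy here is an electronic energy at B3LYP-D3(BJ)/def2-SVP in the gas phase and a barrier is counted from the separated molecules. This step's numbers are for its exo transition state, which lies above the endo one.

I take the barrier, level by level. With the saddle point and the minima on both sides kept as optimised at B3LYP-D3(BJ)/def2-SVP, the barrier in electronic energy above the separated molecules in the gas phase comes to 23.8 kcal/mol at B3LYP-D3(BJ)/def2-SVP, 25.6 kcal/mol at M06-2X/6-31G(d), 28.8 kcal/mol at M06-2X/def2-TZVP, 22.1 kcal/mol at PBE0-D3(BJ)/def2-SVP, 23.5 kcal/mol at PBE0-D3(BJ)/def2-TZVP and 28.9 kcal/mol at ωB97M-V/def2-TZVP.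

Now the reaction energies. I begin at the geometry's own level, where the calculation has a -26.8 kcal/mol reaction energy between the separate, relaxed molecules of the two sides, in electronic energy at B3LYP-D3(BJ)/def2-SVP in the gas phase. The next single point brings a -33.6 kcal/mol reaction energy between the separate, relaxed molecules of the two sides, in electronic energy at M06-2X/6-31G(d)//B3LYP-D3(BJ)/def2-SVP in the gas phase. After it comes a -28.6 kcal/mol reaction energy between the separate, relaxed molecules of the two sides, in electronic energy at M06-2X/def2-TZVP//B3LYP-D3(BJ)/def2-SVP in the gas phase. I write down a -35.4 kcal/mol reaction energy between the separate, relaxed molecules of the two sides, in electronic energy at PBE0-D3(BJ)/def2-SVP//B3LYP-D3(BJ)/def2-SVP in the gas phase as the next entry. Then stands a -31.3 kcal/mol reaction energy between the separate, relaxed molecules of the two sides, in electronic energy at PBE0-D3(BJ)/def2-TZVP//B3LYP-D3(BJ)/def2-SVP in the gas phase. The last single point brings a -28.2 kcal/mol reaction energy between the separate, relaxed molecules of the two sides, in electronic energy at ωB97M-V/def2-TZVP//B3LYP-D3(BJ)/def2-SVP in the gas phase.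

I return to the barrier and set each level against the geometry's own, in the same order. In electronic energy in the gas phase, the change from B3LYP-D3(BJ)/def2-SVP to M06-2X/6-31G(d)//B3LYP-D3(BJ)/def2-SVP raises the barrier, counted from the separated molecules, by 1.8 kcal/mol. I keep that and take the next level. In electronic energy in the gas phase, the change from B3LYP-D3(BJ)/def2-SVP to M06-2X/def2-TZVP//B3LYP-D3(BJ)/def2-SVP raises the barrier, counted from the separated molecules, by 5.0 kcal/mol. On to the next pair of numbers. In electronic energy in the gas phase, the change from B3LYP-D3(BJ)/def2-SVP to PBE0-D3(BJ)/def2-SVP//B3LYP-D3(BJ)/def2-SVP lowers the barrier, counted from the separated molecules, by 1.7 kcal/mol. I move along again. In electronic energy in the gas phase, the change from B3LYP-D3(BJ)/def2-SVP to PBE0-D3(BJ)/def2-TZVP//B3LYP-D3(BJ)/def2-SVP moves the barrier, counted from the separated molecules, by 0.3 kcal/mol: the two values count as about the same. One level remains. In electronic energy in the gas phase, the change from B3LYP-D3(BJ)/def2-SVP to ωB97M-V/def2-TZVP//B3LYP-D3(BJ)/def2-SVP raises the barrier, counted from the separated molecules, by 5.1 kcal/mol.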